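`Brc1ccc(/[CH:7]=[S+:3]/[O-:8])cc1.CS[CH:2]=[CH2:6]`

Right, the drawing comes first. C7 carries one hydrogen and a para-bromophenyl group. C7 is double-bonded to S3. S3 has a formal positive charge and bears O8, which has a formal negative charge. Now the other partner. C2 carries one hydrogen and the methylthio group, and C2 is double-bonded to C6. C6 is a methylene end.

I write the step down as drawn: `Brc1ccc(/[CH:7]=[S+:3]/[O-:8])cc1.CS[CH:2]=[CH2:6]>>CS[C@H:2]1[O:8][S:3][C@@H:7](c2ccc(Br)cc2)[CH2:6]1`

As drawn, from left to right, this step is a 1,3-dipolar cycloaddition of a sulfine (a thiocarbonyl oxide) to an alkene.

I read the changes off the two sides. Two bonds form: C7-C6 and O8-C2. C7-S3 drops to a single bond. C6-C2 drops to a single bond. The ring in the product has five members: C2, O8, S3, C7 and C6. O8 and S3 are neighbours in it. The bromophenyl group stays on C7, and the methylthio group stays on C2. The transition state is endo, with the methylthio group as the reference. That is all the drawing gives me.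

I fix two conventions now, and then I follow the path. The bond orders are of Wiberg's kind, in the IAO basis. The level is B3LYP-D3(BJ)/def2-SVP in the gas phase and the energies are given in electronic energy, unless something else is named; a barrier is counted from the complex of the two partners.

I put my eye on C7 and C6, then on O8 and C2. 1% into the stretch of the path in which the bonds change, the electronic energy at B3LYP-D3(BJ)/def2-SVP in the gas phase stands at 3.5 kcal/mol above the complex of the two partners; C7-C6 is 2.61 Å long (bond order 0.10), O8-C2 is 2.79 Å long (0.04).

Where does the transition state lie? The transition state comes at 37% of the stretch of the path in which the bonds change.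

How high does it stand? The climb comes out as an 11.1 kcal/mol barrier in electronic energy above the complex of the two partners at B3LYP-D3(BJ)/def2-SVP in the gas phase, next to a 16.4 kcal/mol barrier in electronic energy above the complex of the two partners at ωB97M-V/def2-TZVP//B3LYP-D3(BJ)/def2-SVP in the gas phase.

How far have the bond changes come at that saddle point? Judged by how far the bond changes have come at the transition state, 36% on average (under 40% early, over 60% late), the transition state is early; the per cent of the stretch says where it lies on the way, which is another measure.

Which of the two new bonds has come further there? C7-C6 is further along than O8-C2 at the transition state.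

Do C7-C6 and O8-C2 change together or one after the other? Along the path C7-C6 changes before O8-C2.

Where does each of them reach the midpoint of its change? C7-C6 reaches half of its change at 36% of the stretch of the path in which the bonds change, and O8-C2 reaches half of its change at 69% of that stretch.

I go on along the path and return to the same atoms, C7 and C6, then O8 and C2. 98% into the stretch of the path in which the bonds change, the electronic energy at B3LYP-D3(BJ)/def2-SVP in the gas phase stands at 23.8 kcal/mol below the complex of the two partners; C7-C6 is 1.56 Å long (bond order 0.97), O8-C2 is 1.57 Å long (0.87).

The point at 98% of that stretch is not the path's end: its energy stands 8.3 kcal/mol above the minimum at the product end of the path. The step comes out with a -32.1 kcal/mol reaction energy in electronic energy between the minima at the two ends of the path at B3LYP-D3(BJ)/def2-SVP in the gas phase.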